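The bonds to account for in `[CH:3]#[N+:8][CH2-:4].COc1ccc(C[C:1]#[CH:5])cc1>>COc1ccc(C[C:1]2=[CH:5][CH:3]=[N:8][CH2:4]2)cc1` are C3-C5 and C4-C1: these two form, and each joins one end of the ylide to one end of the alkyne. Nothing breaks as drawn. C5-C1 is a triple bond on the left of the arrow and a double bond on the right.

The step drawn here, read from left to right, is a 1,3-dipolar cycloaddition of a nitrile ylide to an alkyne.

Now the partners, atom by atom, for when I come back to this. The ylide `[CH:3]#[N+:8][CH2-:4]` is a chain of three heavy atoms, C3, N8 and C4, and it carries nothing but hydrogens. C3 bears one hydrogen and is triply bonded to N8. N8 holds the formal plus charge and has no substituent of its own; its two neighbours are C3 and C4. C4 is a methylene end with the formal minus charge.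

The alkyne `[CH:5]#[C:1]Cc1ccc(OC)cc1` is terminal. C5 bears one hydrogen. C1 bears a methylene group, and that methylene leads on to a benzene ring with a methoxy group para to it. So the benzene ring stands one atom away from the reacting carbon C1, and the methoxy group stands at the far side of that ring. Neither the ring nor the methoxy group has a bond on the list of changes.

Pairing of the ends: C3, with its one hydrogen, bonds to C5, which also has one hydrogen. C4, the methylene end, bonds to C1, the carbon with the substituent.

The product `COc1ccc(CC2=CC=NC2)cc1` contains a five-membered ring made of four carbons and one nitrogen, and it has no formal charges left.

Walking round that ring in the drawing: C1 keeps its methylene substituent, is single-bonded to C4 and double-bonded to C5. C5 keeps its hydrogen and is single-bonded to C3. C3 keeps its hydrogen and is double-bonded to N8. N8 is single-bonded to C4, which keeps both of its hydrogens and closes the circuit back to C1.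

Counted from the complex of the two partners, the energies are electronic, at B3LYP-D3(BJ)/def2-SVP in the gas phase; how far a bond has come is measured by the share made of its change in Wiberg bond order from end to end of the path. The step has a barrier of 11.9 kcal/mol and a reaction energy of -88.1 kcal/mol. At the saddle point C3-C5 measures 2.43 Å (bond order 0.23) and C4-C1 measures 2.46 Å (bond order 0.21). There the two forming bonds have come 21% of their way on the mean; in its class, 69 steps computed alike, the median is 17% and eight of ten lie between 15% and 20%: this step lies at the upper edge of that span, within a point of its end. These steps split at their median reaction energy, -89.7 kcal/mol: the more downhill half has its saddle points at a median of 16%, the other half at 19%: in this class the bonds have come less far at the saddle points of the more downhill steps; this step is of the less downhill half. Three classes computed alike, in the order of their median reaction energies, each with that median and with the median of how far the bonds have come at its saddle points: this step's own class, 69 steps: -89.7 kcal/mol, 17%; 617 steps of the kind a hetero-Diels-Alder reaction of a diene with a heterodienophile: -15.4 kcal/mol, 43%; 183 steps of the kind a 1,5-shift of an acyl group between the two oxygens of an enol ester of a 1,3-dicarbonyl compound: +0.3 kcal/mol, 50%. In this step's class the bonds have come within 3 points of the class's median in eight of ten or more of the steps: so much to allow for on a next step of the class; less far the more downhill that next step is.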